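Read the drawing before any number: `CC1(C)OC(C)(C(/N=N/C[C@@H]([OH:1])CC)=C1O)C.c1[n+:7]([C:2](C)=O)ccn1C.C[C:9](=O)[O-:4]>>CC1(C)C(=C(/N=N/C[C@@H]([O:1][C:2](C)=O)CC)C(O1)(C)C)O.O=[C:9]([OH:4])C.Cn1cc[n:7]c1`. O1 is the hydroxyl oxygen of the substrate. Its carbon bears an ethyl group and a methylene attached to the nitrogen-nitrogen double bond. C2 is the carbonyl carbon of the acetyl methylimidazolium; it carries a methyl group and the carbonyl oxygen, and it is bonded to N7, a nitrogen of the positively charged ring. O4 is the negatively charged oxygen of the acetate, and it sits on C9.

The drawing shows an acyl transfer from an acyl imidazolium ion to an alcohol, with a carboxylate taking the proton.

Between the two sides of the drawing, O1-C2 forms, H1-O4 forms, C2-N7 breaks and O1-H1 breaks. That raises some practical questions. At the saddle point, how close has O1 come to C2? Has C2 let go of N7? Where does H1 sit, between O1 and O4?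

For the ring nitrogen, the computation yields C2-N7 measuring 1.46 Å at the path's start, against a C2-N7 distance of 1.51 Å in the transition structure. For the hydroxyl hydrogen, the optimised structures have O1-H1 at 0.99 Å at the start of the path, against an O1-H1 distance of 1.14 Å at the transition state. The forming bonds stand at an O1-C2 distance of 1.95 Å at the saddle point and an H1-O4 distance of 1.28 Å in the transition state. Beside them stand an O1-C2 distance of 1.36 Å at the product end and an H1-O4 distance of 0.98 Å at the product end of the path.

Distances are one measure, but how much bond is there at that geometry? GFN2-xTB supplied the Wiberg bond orders. The forming bonds show a bond order of 0.31 for O1-C2 in the transition state and a bond order of 0.35 for H1-O4. The bonds being broken show a bond order of 0.83 for C2-N7 and a bond order of 0.47 for O1-H1. On the acetate, the calculation notes a bond order of 1.38 for C9-O4.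

Now the cost: how high does the barrier lie, and where does the step finish?

OrbMol v2 (a neural network potential) provided both geometries and energies. The potential was built to copy ωB97M-V with def2-TZVPD. A small network trained on similar steps at the potential's target DFT level corrected the electronic energies. The zero is the minimum on the reactant side, with gas-phase electronic energy; at the reactant end the molecules form one complex. The step needs an activation barrier of 8.4 kcal/mol. For the whole step, the calculation gives a reaction energy of -19.2 kcal/mol between the two end minima, where the products remain together as one complex. The barrier is counted from a single conformer and arrangement of the partners, and a lower one is not ruled out. Zero-point energy is missing from the electronic energies, while a hydrogen moves in this step. Not drawn is a hydrogen bond at all three points, from a hydroxyl hydrogen that stays on its atom to an oxygen (one bond from C9). At the end of this path the imidazole has left the carbon; a shallow tetrahedral adduct on the way is not ruled out at the reference level.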